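Student: Which bonds have to be made and broken to get from the two molecules on the left to the one on the right in `O=[C:8]=[C:4](Cl)Cl.[CH:2]#[CH:6]>>O=[C:8]1[C:4](Cl)(Cl)[CH:6]=[CH:2]1`?

Tutor: C4-C6 and C8-C2 are the two bonds that have to be made. The step drawn here, read from left to right, is a [2+2] cycloaddition of a ketene with an alkyne to a cyclobutenone. On the left stand two molecules. The ketene `O=[C:8]=[C:4](Cl)Cl` is a chain of oxygen, C8 and C4, with a double bond on each side of C8. The alkyne `[CH:2]#[CH:6]` is acetylene, its two carbons C2 and C6 joined by a triple bond. On the right stands one molecule, the cyclobutenone `O=[C:8]1[CH:2]=[CH:6][C:4]1(Cl)Cl`, with a four-membered carbon ring. No bond breaks outright as drawn: C4-C8 drops to a single bond, and C2-C6 drops to a double bond. The two chlorine atoms sit on C4, the oxygen on C8, and one hydrogen on each of C2 and C6. The new bond C4-C6 joins the carbon bearing chlorine to one alkyne carbon, and the new bond C8-C2 joins the carbon bearing oxygen to the other.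

The geometries, the harmonic frequencies and the energies all come from one level, B3LYP-D3(BJ)/def2-SVP in the gas phase; in this class two molecules become one; both reaction energies are differences between the separate, relaxed molecules of the two sides, product side less reactant side; each species counts as an ideal gas at 1 atm, 298.15 K. In electronic energy the reaction energy is -56.8 kcal/mol, in free energy -42.3 kcal/mol: this step's correction comes to +14.5 kcal/mol. +11.8 kcal/mol is the entropy term by itself: two freely moving molecules have become one, which trades translation and rotation for vibration; beside the entropy term stands +2.7 kcal/mol of zero-point energy and thermal enthalpy. Leaving the class aside and counting all 22,021 computed steps in which two molecules become one, none larger than 28 non-hydrogen atoms, the median of the corrections is +18.1 kcal/mol and four in five fall between +16.1 kcal/mol and +19.7 kcal/mol; for a similar step of a class not counted here: add 18.1 kcal/mol to its electronic reaction energy; margin 2.0 kcal/mol. That margin comes from the classes counted, most of them cycloadditions, and does not hold for every class: many steps that join two molecules add only about 15 kcal/mol. Among 76 counted steps of this class the median correction is +15.9 kcal/mol; +15.0 kcal/mol to +17.3 kcal/mol holds four in five; this step's own correction lies under that range. For a further step of the class: add 15.9 kcal/mol to its electronic reaction energy to obtain the one in free energy; margin 1.4 kcal/mol (how far that range reaches from its median); neither margin says how accurate a reaction energy is at this level: each measures the spread of the correction. Worked on this step, the rule by the count of molecules gives -38.7 kcal/mol; computed: -42.3 kcal/mol; 3.6 kcal/mol apart, outside the count's margin of 2.0 kcal/mol. With the class's median instead, -56.8 kcal/mol plus 15.9 kcal/mol makes -40.9 kcal/mol, 1.4 kcal/mol away from the computed -42.3 kcal/mol, inside the class's margin of 1.4 kcal/mol; the nearer estimate is the class's; since the class's margin is the longer side of the class's range, a step beyond the end nearer the median can still lie inside that margin.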